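The five-membered ring of `c1ccc([C:3]2=[CH:8][CH:5]=[CH:7]C2)cc1` carries a phenyl group on C3, one end of its diene, and a methylene links C3 to C7, the other end. The aldehyde `FC[CH:4]=[O:6]` carries a fluoromethyl group on its carbonyl carbon C4. The step as drawn is `c1ccc([C:3]2=[CH:8][CH:5]=[CH:7]C2)cc1.FC[CH:4]=[O:6]>>FC[C@H:4]1[C@@H:7]2C[C@@:3](c3ccccc3)([CH:8]=[CH:5]2)[O:6]1`. As drawn, from left to right, this step is a hetero-Diels-Alder reaction of a diene with a heterodienophile. Two bonds form, C7-C4 and C3-O6. C4-O6 drops to a single bond, C8-C3 and C7-C5 each drop to a single bond, and C5-C8 rises to a double bond. The reacting atoms form a ring of six atoms at the transition state, on an endo path.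

The forecaster reasoned that the ring locks the diene in the reactive flat conformation, which should keep the cost of reaching the transition state low. It reasoned that the phenyl group would delocalize positive character developing at C3. The forecaster expected the fluoromethyl group to make C4 more electrophilic. Both groups should lower the barrier relative to an unactivated aldehyde. For the overall energy, the forecaster pictured the carbonyl pi bond and a diene pi bond traded for a new carbon-oxygen and a new carbon-carbon single bond. It expected the strong carbonyl pi bond and the lost conjugation of the phenyl group to cost energy, but the bicyclic closure should still leave the reaction clearly exothermic.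

Unless something else is named, barriers are counted from the separated molecules and given in electronic energy, in the gas phase, at ωB97M-V/def2-TZVP//B3LYP-D3(BJ)/def2-SVP. The calculation arrives at a barrier that comes to 14.7 kcal/mol above the separated molecules, in electronic energy at ωB97M-V/def2-TZVP//B3LYP-D3(BJ)/def2-SVP in the gas phase. The blind forecast of 21.0 kcal/mol for the barrier in electronic energy above the separated molecules at ωB97M-V/def2-TZVP//B3LYP-D3(BJ)/def2-SVP in the gas phase was 6.3 kcal/mol too high.

Other levels can be applied to the same structures. Keeping the structures of the saddle point and of the minima on both sides as B3LYP-D3(BJ)/def2-SVP gave them, the barrier in electronic energy above the separated molecules in the gas phase is 11.3 kcal/mol at B3LYP-D3(BJ)/def2-SVP, 11.6 kcal/mol at PBE0-D3(BJ)/def2-TZVP, 15.4 kcal/mol at ωB97X-D/6-311+G(d,p), 14.0 kcal/mol at ωB97X-D/def2-SVP and 14.7 kcal/mol at ωB97M-V/def2-TZVP. In the first comparison, from B3LYP-D3(BJ)/def2-SVP to PBE0-D3(BJ)/def2-TZVP//B3LYP-D3(BJ)/def2-SVP the barrier, counted from the separated molecules, moves by 0.3 kcal/mol: the two values count as about the same; both barriers are in electronic energy in the gas phase. Next, from B3LYP-D3(BJ)/def2-SVP to ωB97X-D/6-311+G(d,p)//B3LYP-D3(BJ)/def2-SVP the barrier, counted from the separated molecules, rises by 4.1 kcal/mol; both barriers are in electronic energy in the gas phase. Last among the levels, from B3LYP-D3(BJ)/def2-SVP to ωB97X-D/def2-SVP//B3LYP-D3(BJ)/def2-SVP the barrier, counted from the separated molecules, rises by 2.7 kcal/mol; both barriers are in electronic energy in the gas phase.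

The medium comes at the end of this survey. At B3LYP-D3(BJ)/def2-SVP, in electronic energy, a conductor-like polarizable continuum model of acetonitrile in place of the gas phase moves the barrier, counted from the separated molecules, by 0.4 kcal/mol: the two values count as about the same, and at B3LYP-D3(BJ)/def2-SVP, in electronic energy, a conductor-like polarizable continuum model of toluene in place of the gas phase moves the barrier, counted from the separated molecules, by 0.3 kcal/mol: the two values count as about the same. At B3LYP-D3(BJ)/def2-SVP, in electronic energy, the SMD (solvation model based on density) continuum model of acetonitrile in place of the gas phase raises the barrier, counted from the separated molecules, by 1.5 kcal/mol, and at B3LYP-D3(BJ)/def2-SVP, in electronic energy, the SMD (solvation model based on density) continuum model of toluene in place of the gas phase raises the barrier, counted from the separated molecules, by 1.4 kcal/mol.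

The step leads on to the product. The path ends with a -6.7 kcal/mol reaction energy between the minima at the two ends of the path, in electronic energy at ωB97M-V/def2-TZVP//B3LYP-D3(BJ)/def2-SVP in the gas phase. The same path shows a -0.5 kcal/mol reaction energy between the minima at the two ends of the path, in electronic energy at B3LYP-D3(BJ)/def2-SVP in the gas phase. The reaction has a -14.3 kcal/mol reaction energy between the separate, relaxed molecules of the two sides, in electronic energy at ωB97M-V/def2-TZVP//B3LYP-D3(BJ)/def2-SVP in the gas phase. The blind forecast of -14.0 kcal/mol for the reaction energy in electronic energy between the separate, relaxed molecules of the two sides at ωB97M-V/def2-TZVP//B3LYP-D3(BJ)/def2-SVP in the gas phase was 0.3 kcal/mol too high, which counts as a hit.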